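`c1[cH:1][c:7](c(Cl)cc1[N+](=O)[O-])[NH:5][C:6](=[O:3])[CH2:2]NC(=O)c1c(ccc(Cl)c1)O`

A: Every bond stays in place across this step. Both amide groups keep their atoms, the phenol ring keeps its hydroxyl and chlorine, and the ring on N5 keeps its chlorine beside C7 and its nitro group opposite C7.

B: Here is the drawing: `c1[cH:1][c:7](c(Cl)cc1[N+](=O)[O-])[NH:5][C:6](=[O:3])[CH2:2]NC(=O)c1c(ccc(Cl)c1)O`

A: The moving part is C6-N5, which joins the carbonyl carbon C6 to the nitrogen N5 carrying H5 and the ring carbon C7. What happens here is a rotation about the carbon-nitrogen bond in an N-aryl amide.

B: H5 and C7 trade places: H5 is on the side of O3 at the start, C7 at the end.

A: The neural network potential OrbMol v2 gave energies and geometries.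

B: The forecaster read H5 beside O3 as the unfavoured amide form, with the ring syn to the methylene C2 and probably twisted, because the ortho chlorine and the methylene crowded each other. The end form was the usual secondary amide arrangement, where the ring could lie almost flat, with the hydrogen on C1 touching O3 and H5 in a weak contact with the ortho chlorine. The withdrawing nitro group made the hydrogen on C1 more acidic and H5 more positive, which helped both contacts, and the end was therefore placed clearly downhill. The remote salicyl arm could offset this only in part, as its hydrogen bond to O3 was available in both forms. The barrier came from breaking the conjugation of the nitrogen lone pair with the carbonyl, a link already weakened by the pull of the electron-poor ring. Starting from the higher form removed the energy gap from the climb, and the forecaster pictured C6-N5 stretching at the transition state as its double-bond character disappeared.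

A: Gas-phase electronic energy is meant, measured from the first minimum, unless said otherwise.

B: The step costs an 11.0 kcal/mol barrier in electronic energy.

A: The path was followed from a single initial conformer.

B: Alongside it stand a barrier of 10.4 kcal/mol in free energy at 298 K, low modes after Grimme and a barrier of 15.4 kcal/mol in electronic energy for the way back. On the barrier in electronic energy the forecaster said 13.0 kcal/mol, which is 2.0 kcal/mol too high.

A: Where does the step finish?

B: The step ends 4.4 kcal/mol below its start in electronic energy. In free energy at 298 K, the end minus the start is -4.1 kcal/mol. For the end minus the start in electronic energy the guess was -4.5 kcal/mol, 0.1 kcal/mol too low.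

A: What happens along the axis?

B: C6-N5 passes from 1.37 Å at the start to 1.44 Å at the saddle point and to 1.37 Å at the end. On the axis at the transition state the forecaster named 1.43 Å, which is 0.01 Å too short.

A: And the other bonds at C6?

B: C6-O3 is 1.21 Å at the start, 1.20 Å in the transition state and 1.21 Å at the end. At the start C6-C2 is 1.52 Å, at the saddle point 1.50 Å, at the end 1.52 Å.

A: What stands behind these numbers?

B: The potential was fitted to ωB97M-V in def2-TZVPD.

A: How do the angles across the axis run?

B: The dihedral angle O3-C6-N5-H5 is about 10° at the start, 70° at the transition state and about 180° at the end. At the start the torsion angle O3-C6-N5-C7 is about 170°, at the saddle point -68°, at the end about 0°.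

A: What does N5 do?

B: At the saddle point the total of the bond angles around N5 comes to about 345°; it is 357° at the start and 360° at the end. At the saddle point both groups on N5 lean toward O3, one on each face of the carbonyl plane.

A: And the ring on N5?

B: N5-C7 turns as well on the way. At the saddle point the departure from flat about N5-C7 comes to about 25°; it is about 65° at the start and about 5° at the end.

A: What remains uncomputed?

B: Just one of the two ways over the top was calculated.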